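Which bonds have to be made and broken in this step: `C1COC([CH2:6][OH:7])O1.C1CC1[N:1]=[CH2:4]>>C1COC([CH:6]=[O:7])O1.C1CC1[NH:1][CH3:4]`?

As drawn, from left to right, this step is an uncatalysed transfer of two hydrogens from an alcohol to an imine.

Two bonds have to be made, H6-C4 and H7-N1, and two have to be broken, H6-C6 and O7-H7. On the left stands the alcohol `[OH:7][CH2:6]C1OCCO1`. Its ring has five atoms, three carbons and two oxygens, and the ring carbon between the two oxygens carries C6. C6 bears two hydrogens, H6 among them, and the hydroxyl oxygen O7, which holds H7. Beside it stands the imine `[CH2:4]=[N:1]C1CC1`: N1 is double-bonded to C4, a methylene end, and also bears a three-membered carbon ring. On the right stand two new molecules. The aldehyde `[O:7]=[CH:6]C1OCCO1` comes from the alcohol: C6-O7 rises to a double bond, and one hydrogen stays on C6. The amine `[CH3:4][NH:1]C1CC1` comes from the imine: C4-N1 drops to a single bond, C4 is a methyl carbon with the former H6 among its three hydrogens, and N1 bears the former H7. H6 and H7 start on neighbouring atoms of the alcohol, C6 and O7, and end on neighbouring atoms of the amine, C4 and N1.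

The energies are electronic, in the gas phase; each reaction energy is taken between the separate, relaxed molecules of the two sides; the two levels differ in how the energy is computed, not in the structures: the geometries are those of B3LYP-D3(BJ)/def2-SVP. For this step the calculation gives a reaction energy of 1.3 kcal/mol at M06-2X/def2-TZVP and of -0.3 kcal/mol at ωB97M-V/def2-TZVP; the shift is -1.6 kcal/mol; the reaction energy's sign turns between the two levels. Among the 168 steps counted for this class, the same change of level shifts the reaction energy by -1.2 kcal/mol in the median, by -1.6 kcal/mol to -0.9 kcal/mol in eight of ten; among those counted, this step lies at the lower end of that span. Given a further step of the class, its reaction energy at M06-2X/def2-TZVP less 1.2 kcal/mol stands for the one at ωB97M-V/def2-TZVP, give or take 0.4 kcal/mol (how far that span reaches from its median); such a margin covers the move from one level to the other and says nothing of the error left at the second. Worked on this step, 1.3 kcal/mol less 1.2 kcal/mol makes 0.1 kcal/mol, where ωB97M-V/def2-TZVP gives -0.3 kcal/mol; the two values lie 0.4 kcal/mol apart, inside the margin.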